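`O=C(C(F)(F)F)[C:9]#[C:3][CH2:1][O:2][CH:4]=[CH2:6]`

Start with the ring of atoms in which the bonds change: at the saddle point of this step it holds six atoms, C1, O2, C4, C6, C9 and C3. Where do you find them? In the reaction as drawn: `O=C(C(F)(F)F)[C:9]#[C:3][CH2:1][O:2][CH:4]=[CH2:6]>>O=C(C(F)(F)F)[C:9]([CH2:6][CH:4]=[O:2])=[C:3]=[CH2:1]`. As drawn, from left to right, this step is a propargyl Claisen-type [3,3]-sigmatropic rearrangement to an allene.

Take the reactant, `[CH2:6]=[CH:4][O:2][CH2:1][C:3]#[C:9]C(=O)C(F)(F)F`, and walk along its chain. C6 is a terminal methylene carbon, doubly bonded to C4. C4 carries one hydrogen and is bonded to O2, the ether oxygen. On its other side O2 is bonded to C1, a methylene carbon, and C1 is bonded to C3. C3 is one end of the triple bond C3-C9, and it carries no group beyond C1 and C9. And what stands on C9? A ketone carbonyl, whose carbon also carries a trifluoromethyl group. The two ends of the chain are therefore C6, with only hydrogens on it, and C9, with the ketone on it.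

Now the product, `[CH2:1]=[C:3]=[C:9]([CH2:6][CH:4]=[O:2])C(=O)C(F)(F)F`. Which bonds have to change to reach it? The new bond is C6-C9: it forms between the methylene end of the vinyl unit and the alkyne carbon that bears the ketone. The bond that breaks is O2-C1, the link between the ether oxygen and the methylene carbon. That makes one bond formed and one broken, and four further bonds of the ring change their order. C4-O2 rises to a double bond, and C4 is then an aldehyde carbon with its one hydrogen. C6-C4 drops to a single bond, and C6 is then a methylene group between C4 and C9. C1-C3 rises to a double bond, and C3-C9 goes from triple to double. What do you have at the end? Three carbons in a row, C1, C3 and C9, joined by two double bonds, with a methylene end at C1. C9 carries the ketone with its trifluoromethyl group, and through C6 it carries the aldehyde as well.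

Energies are electronic, at B3LYP-D3(BJ)/def2-SVP in the gas phase, counted from the minimum at the reactant end of the path; how far a bond has come means the share made of its change in Wiberg bond order between the path's two ends. The barrier comes to 22.7 kcal/mol, the reaction energy to -27.5 kcal/mol. The saddle point in numbers: C6-C9 2.01 Å (bond order 0.42) and O2-C1 1.51 Å (bond order 0.81). At the saddle point the two forming and breaking bonds have come 29% of their way on the mean; its class, 120 steps computed alike, has a median of 38%, with eight of ten from 32% to 41%: this step lies under the lower end of that span. These steps split at their median reaction energy, -24.9 kcal/mol: the more downhill half has its saddle points at a median of 37%, the other half at 40%: in this class the bonds have come less far at the saddle points of the more downhill steps; this step is of the more downhill half. Over 87 classes computed alike the classes' saddle points lie at a median of 27% in the most downhill third of the classes, by their median reaction energies (-107.9 kcal/mol to -31.5 kcal/mol), of 39% in the middle third and of 51% in the third at the uphill end (-9.5 kcal/mol to +39.7 kcal/mol); this step's class, at -24.9 kcal/mol, stands in the middle third; for related steps textbooks know this direction, the more downhill the earlier the saddle point, as the Hammond postulate. In this step's class the bonds have come within 6 points of the class's median in eight of ten or more of the steps: so much to allow for on a next step of the class; less far the more downhill that next step is.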